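`C[C:8](=O)[O:4]/[CH:9]=[N:2]/c1ccc(C(F)(F)F)cc1`

The step turns on two bonds, N2-C8 to be made and O4-C8 to be broken, in the reaction `C[C:8](=O)[O:4]/[CH:9]=[N:2]/c1ccc(C(F)(F)F)cc1>>C[C:8](=O)[N:2](c1ccc(C(F)(F)F)cc1)[CH:9]=[O:4]`. The step drawn here, read from left to right, is a Mumm rearrangement. The reactant `C[C:8](=O)[O:4]/[CH:9]=[N:2]/c1ccc(C(F)(F)F)cc1` is one open-chain molecule built around the sequence C8, O4, C9, N2. C8 is the carbonyl carbon of an acetyl group: it bears a methyl group and a carbonyl oxygen, and its third partner is O4. O4 bridges C8 and C9. C9 carries one hydrogen and stands in a double bond to N2. N2 has two partners, C9 and a carbon of a benzene ring, and it bears no hydrogen. That ring carries a trifluoromethyl group para to N2. The product `C[C:8](=O)[N:2]([CH:9]=[O:4])c1ccc(C(F)(F)F)cc1` is an isomer of the reactant, again a single molecule, and its centre is N2, which has three carbon partners: C8, C9 and the ring carbon. It is an imide, with an acetyl group and a formyl group on the same nitrogen. From left to right, C8 passes from O4 to N2. O4 ends up as the oxygen of the formyl group: C9-O4 rises to a double bond, and C9-N2 drops to a single bond. The reactant has one carbonyl group, at C8; the product has two, at C8 and C9. The two levels differ in how the energy is computed, not in the structures: the geometries are those of B3LYP-D3(BJ)/def2-SVP; reaction energies are differences between the reactant and the product, each at its lowest located minimum; the comparison is of electronic energies in the gas phase. From B3LYP/def2-SVP to B3LYP-D3(BJ)/def2-SVP this step's reaction energy goes from -9.0 kcal/mol to -12.4 kcal/mol, a shift of -3.4 kcal/mol. Within the class, over 147 counted steps, the shift has a median of -2.5 kcal/mol, eight of ten from -3.3 kcal/mol to -1.1 kcal/mol; this step is among those counted and lies under that span. As to a further step of the class, take 2.5 kcal/mol off the value at B3LYP/def2-SVP, and the result estimates that step's reaction energy at B3LYP-D3(BJ)/def2-SVP, usually to within 1.4 kcal/mol (how far that span reaches from its median); the margin tells how well the one level can stand in for the other in this class, not how accurate either is. This step by the rule: -9.0 kcal/mol less 2.5 kcal/mol comes to -11.5 kcal/mol; the calculation at B3LYP-D3(BJ)/def2-SVP has -12.4 kcal/mol, 0.9 kcal/mol away, inside the margin; a step beyond the span's end nearer the median can still lie inside the margin, which is the span's longer side.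

How often such an estimate holds was counted on some computed cases of the class; for further cases it may hold less often.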